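`[Ni:3]([CH2:5][CH2:1]c1ccc(-c2cc(nc(c2)-c2sccc2)-c2ccc(cc2)C)o1)([Br:2])<-[P:4](C)(C)C`

Begin with what stays the same on both sides of the step: the furan ring on C1, the pyridine ring on that furan, and on the pyridine a thiophene ring and a methylphenyl ring. All of that rides along untouched, and here is the step itself: `[Ni:3]([CH2:5][CH2:1]c1ccc(-c2cc(nc(c2)-c2sccc2)-c2ccc(cc2)C)o1)([Br:2])<-[P:4](C)(C)C>>[NiH:3]<-1([Br:2])(<-[P:4](C)(C)C)<-[CH2:5]=[CH:1]1c1ccc(o1)-c1cc(nc(c1)-c1ccc(cc1)C)-c1sccc1`. The drawing shows a beta-hydride elimination at nickel. What sits on the metal? The ligands of Ni3 at the start include trimethylphosphine and bromide, and the third partner is a carbon chain, with C5 bonded to Ni3 and C1 bonded to C5, to H1 and to the furan ring. The source of both energies and geometries is the neural network potential OrbMol v2. Which atoms move? In the drawing Ni3-H1 forms, and C1-H1 breaks; C1 joins Ni3 as part of the bound alkene. Now take the questions the drawing leaves open. Does anything hold H1 before the step begins? At the start H1 and C1 are held by Ni3 in an agostic contact, which the drawing leaves out. Which electronic state do you assign? The complex was taken as a singlet throughout. This is one step of the cycle, from a complex taken as formed. Then ask how the groups stand around the metal. At the start C5 stands across Ni3 from P4, at the end the former H1 from Br2; forms with the ligands rearranged were not computed. Next, walk through the shape, starting at the carbon that gives up H1. In the starting form C1-H1 is 1.22 Å, and Ni3-C1 is 2.11 Å in the starting form. Then follow the hydrogen onto the metal. In the starting form Ni3-H1 is 1.63 Å, at the top of the barrier 1.45 Å, in the final form 1.44 Å. Turn to the chain. In the starting form Ni3-C5 is 1.88 Å, at the top of the barrier 1.99 Å, while C5-C1 runs from 1.49 Å in the starting form to 1.40 Å at the top of the barrier and to 1.36 Å in the final form. Finish with the ligands. Ni3-P4 passes from 2.24 Å through 2.18 Å at the top of the barrier to 2.13 Å, and Ni3-Br2 is 2.35 Å at the top of the barrier, against 2.30 Å in the starting form and 2.38 Å in the final form. The angle C5-Ni3-Br2 moves from 97° through 94° at the top of the barrier to 90°. No length is given for C1-H1 at the saddle, where the method is less sure. Now you are ready for the energies. OrbMol v2 was fitted to ωB97M-V/def2-TZVPD, and a small network trained at that level on similar steps corrected the electronic energies. Zero-point energy is left out of the electronic energies, and a hydrogen moves in this step. Gas-phase electronic energy is meant, counted from the first minimum, if nothing else is said. How tall is the barrier? The path climbs to a saddle point 2.7 kcal/mol above the start in electronic energy. The path began from one starting conformer. You then read 2.5 kcal/mol as the free energy of activation at 298 K and one atmosphere (low modes treated after Grimme). The correction enters the electronic energy only, and the thermal terms are the potential's own. And how do the two ends compare? The end minus the start is 0.8 kcal/mol in electronic energy, too little to call one the lower, and in free energy at 298 K, the end minus the start is 0.9 kcal/mol. One barrier of the step, forward or back, lies near the error of the method.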